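`Cl[C:8]#[N+:3][N-:2]c1ccccc1.COC[C:4]#[N:7]`

Question: how high is the barrier of the step below, and what does that number depend on, given that one saddle point can be quoted as several numbers?

The ring in which the bonds change holds five atoms, C8, N3 and N2 from one molecule and C4 and N7 from the other, in the reaction `Cl[C:8]#[N+:3][N-:2]c1ccccc1.COC[C:4]#[N:7]>>COC[c:4]1[n:2](-c2ccccc2)[n:3][c:8](Cl)[n:7]1`. The step drawn here, read from left to right, is a 1,3-dipolar cycloaddition of a nitrile imine to a nitrile. Two new bonds close that ring, C8-N7 and N2-C4, and the product carries the phenyl group on N2, the chlorine on C8 and the methoxymethyl group on C4. How high does the saddle point stand on the way to that ring? Which kind of energy is meant by that height, and from which zero is it counted?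

Unless something else is named, an energy here is an electronic energy at ωB97M-V/def2-TZVP on geometries from B3LYP-D3(BJ)/def2-SVP in the gas phase, and a barrier is counted from the separated molecules. The number to begin from is a barrier in electronic energy above the separated molecules at ωB97M-V/def2-TZVP//B3LYP-D3(BJ)/def2-SVP in the gas phase that comes to 5.0 kcal/mol. What happens to it as one goes from the bare electronic energy through the other kinds? Next in line comes a barrier in electronic energy with zero-point energy above the separated molecules at ωB97M-V/def2-TZVP//B3LYP-D3(BJ)/def2-SVP in the gas phase that comes to 5.7 kcal/mol. For the enthalpy the step has a barrier in enthalpy above the separated molecules at ωB97M-V/def2-TZVP//B3LYP-D3(BJ)/def2-SVP in the gas phase that comes to 5.4 kcal/mol. The free energy of activation is the Gibbs energy of the saddle point minus that of its starting point, at a stated temperature and standard state. The harmonic treatment brings a barrier in free energy (harmonic, 1 atm) above the separated molecules at ωB97M-V/def2-TZVP//B3LYP-D3(BJ)/def2-SVP in the gas phase that comes to 18.2 kcal/mol. The low modes after Grimme bring a barrier in free energy (low modes after Grimme, 1 atm) above the separated molecules at ωB97M-V/def2-TZVP//B3LYP-D3(BJ)/def2-SVP in the gas phase that comes to 19.1 kcal/mol. Two further values come with the other standard state. In the harmonic treatment that state brings a barrier in free energy (harmonic, 1 M) above the separated molecules at ωB97M-V/def2-TZVP//B3LYP-D3(BJ)/def2-SVP in the gas phase that comes to 16.3 kcal/mol. With the low modes after Grimme it brings a barrier in free energy (low modes after Grimme, 1 M) above the separated molecules at ωB97M-V/def2-TZVP//B3LYP-D3(BJ)/def2-SVP in the gas phase that comes to 17.2 kcal/mol.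

From where is the barrier counted? The same saddle point also has a barrier in electronic energy above the complex of the two partners at ωB97M-V/def2-TZVP//B3LYP-D3(BJ)/def2-SVP in the gas phase that comes to 10.8 kcal/mol. The enthalpy from the same zero comes out as a barrier in enthalpy above the complex of the two partners at ωB97M-V/def2-TZVP//B3LYP-D3(BJ)/def2-SVP in the gas phase that comes to 9.9 kcal/mol. The free energy from the same zero comes out as a barrier in free energy (harmonic, 1 M) above the complex of the two partners at ωB97M-V/def2-TZVP//B3LYP-D3(BJ)/def2-SVP in the gas phase that comes to 13.7 kcal/mol. How far apart do the two zeros lie? Counted from the complex of the two partners the barrier in electronic energy at B3LYP-D3(BJ)/def2-SVP in the gas phase is 7.7 kcal/mol higher than counted from the separated molecules. The depth of the complex is no sharp number here: in a double-zeta basis close partners borrow each other's basis functions, and that lowers both the complex and the transition state by a few kcal/mol against the separated molecules.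

Where does the step lead? The path ends at the product `COCc1nc(Cl)nn1-c1ccccc1`. The step has a reaction energy of -75.0 kcal/mol in electronic energy between the minima at the two ends of the path at B3LYP-D3(BJ)/def2-SVP in the gas phase. It ends with a reaction energy of -81.4 kcal/mol in electronic energy between the minima at the two ends of the path at ωB97M-V/def2-TZVP//B3LYP-D3(BJ)/def2-SVP in the gas phase.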